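I start at the reactant end of the path, with nothing bonded yet between the two partners. The reaction as drawn is `C1CC[CH:8]=[N+:3]([O-:5])C1.C1COC([C:4]#[CH:2])O1>>C1CC[C@@H:8]2[N:3](C1)[O:5][CH:2]=[C:4]2C1OCCO1`. As drawn, from left to right, this step is a 1,3-dipolar cycloaddition of a nitrone to an alkyne.

I take the left partner, `[O-:5][N+:3]1=[CH:8]CCCC1`, atom by atom. It is a ring of six atoms with N3 and C8 in it. C8 and N3 share a double bond, and C8 carries one hydrogen. O5 is bonded to N3 by a single bond. N3 carries a formal plus charge and O5 a formal minus charge. Now the right partner, `[CH:2]#[C:4]C1OCCO1`. C2 and C4 share a triple bond. C2 carries one hydrogen. C4 carries a ring of five atoms, two of them oxygens.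

Next I read the product, `[CH:2]1=[C:4](C2OCCO2)[C@@H:8]2CCCC[N:3]2[O:5]1`. C8 is now bonded to C4, and O5 to C2. So two bonds form, C8-C4 and O5-C2. C8-N3 drops to a single bond. C4-C2 goes from triple to double as drawn. The formal charges on N3 and O5 are gone. C8, N3, O5, C2 and C4 now make a new ring of five atoms, fused to the old ring at C8 and N3.

I fix my terms now. As my convention, energies are given in electronic energy at B3LYP-D3(BJ)/def2-SVP in the gas phase and a barrier is counted from the complex of the two partners, unless something else is named. Likewise, by bond order is meant the Wiberg bond order in the IAO basis, by charge the IAO charge. The path runs in one stage.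

Where does the transition state lie? The transition state lies at 44% of the stretch of the path in which the bonds change. At that place I look at C8-C4 and O5-C2. At 44% of the stretch of the path in which the bonds change, the electronic energy at B3LYP-D3(BJ)/def2-SVP in the gas phase is 15.0 kcal/mol above the complex of the two partners, with C8-C4 at 2.26 Å (bond order 0.32), O5-C2 at 1.99 Å (0.38).

How high is the barrier? The calculation has a barrier that comes to 15.0 kcal/mol in electronic energy above the complex of the two partners at B3LYP-D3(BJ)/def2-SVP in the gas phase. Beside it stands a barrier that comes to 18.1 kcal/mol in electronic energy above the complex of the two partners at ωB97M-V/def2-TZVP//B3LYP-D3(BJ)/def2-SVP in the gas phase.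

How far have the two forming bonds come at the transition state? At the transition state the two forming bonds stand, on average, at 33% of their change in bond order; under 40% counts as early and over 60% as late, so it is early; the per cent of the stretch measures something else, the place on the way.

Now I turn to C8-C4 and O5-C2 once more. At 97% of the stretch of the path in which the bonds change, the electronic energy at B3LYP-D3(BJ)/def2-SVP in the gas phase is 24.6 kcal/mol below the complex of the two partners, with C8-C4 at 1.60 Å (bond order 0.93), O5-C2 at 1.40 Å (1.03). From the point at 97% of that stretch the energy has 16.8 kcal/mol yet to fall to the minimum at the product end of the path. The step comes out with a reaction energy of -41.4 kcal/mol in electronic energy between the minima at the two ends of the path at B3LYP-D3(BJ)/def2-SVP in the gas phase.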